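Consider `COC[C:5]#[N+:2][S-:9].CC(C)(C)[C:7]#[CH:1]>>COC[c:5]1[n:2][s:9][cH:1][c:7]1C(C)(C)C`, and begin with what stands on and beside the reacting atoms. One reactant, `COC[C:5]#[N+:2][S-:9]`, is a nitrile sulfide: a chain of three atoms, C5, N2 and S9, with a triple bond joining C5 to N2, a formal positive charge on N2 and a formal negative charge on S9. C5 carries a methoxymethyl group through its methylene end, so the ether oxygen stands two bonds away from C5, and S9 is the bare end of the chain. The other reactant, `[CH:1]#[C:7]C(C)(C)C`, is a terminal alkyne. Its triple bond joins C7, which carries a tert-butyl group, to C1, which carries a hydrogen. Each reactant therefore offers two reacting ends: C5 and S9 on the chain, C7 and C1 on the alkyne. The product, `COC[c:5]1[n:2][s:9][cH:1][c:7]1C(C)(C)C`, tells which end meets which: C5 is bonded to C7, and S9 is bonded to C1. So C5-C7 forms and S9-C1 forms, two new bonds that tie the reactants into one ring. That ring is a five-membered isothiazole running N2, S9, C1, C7, C5 and back to N2. N2 stands between C5 and S9 on both sides of the arrow, and every atom of both reactants is still present in the product. The methoxymethyl group on C5 and the tert-butyl group on C7 stand on neighbouring ring atoms, while the hydrogen on C1 stands next to sulfur. C5-N2 and C7-C1 are drawn triple among the reactants and stand as ring bonds in the product. How high is the saddle point that leads from the two reactants to this ring?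

Each number in a solvent rests on single points at the gas-phase geometries, in electronic energy at B3LYP-D3(BJ)/def2-SVP, and is set against the gas phase; the barrier is counted from the complex of the two partners; up to 0.5 kcal/mol counts as about the same. The calculation gives this ring closure a barrier of 17.1 kcal/mol in the gas phase. For acetonitrile, the conductor-like model raises the barrier by 1.7 kcal/mol; SMD raises it by 2.0 kcal/mol. For toluene, the conductor-like model raises the barrier by 0.8 kcal/mol; SMD raises it by 1.3 kcal/mol. In the conductor-like model the barrier comes out 0.9 kcal/mol higher in acetonitrile than in toluene. By charge is meant the IAO charge. The labelled atoms are C5, N2 and S9 of the chain and C7 and C1 of the alkyne; at them C5-C7 and S9-C1 form, while C5-N2 and C7-C1 pass from triple bonds to ring bonds. Signs aside, the labelled atoms bear about as much charge at the transition state as at the reactant end of the path. Of every 100 steps computed alike whose labelled atoms bear about as much charge, signs aside, at the transition state, acetonitrile in the conductor-like model lowers the barrier in 46, leaves it about the same in 36 and raises it in 18: this step is one of the 18 with the higher barrier; in SMD acetonitrile raises this step's barrier.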